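Structures first: `C/[CH:6]=[CH:5]/[CH:1]=[CH:9]/C.COC(=O)C[CH:3]=[O:8]>>COC(=O)C[C@@H:3]1[C@@H:6](C)[CH:5]=[CH:1][C@@H:9](C)[O:8]1`. In `C/[CH:6]=[CH:5]/[CH:1]=[CH:9]/C` the end carbons C6 and C9 each carry a methyl group, and C5 and C1 link them and bear only hydrogen. In `COC(=O)C[CH:3]=[O:8]` C3 is the aldehyde carbon, double-bonded to O8, and the methylene next to C3 carries the ester group. Two bonds form, C6-C3 and C9-O8. C5-C1 rises to a double bond. C6-C5 and C1-C9 each drop to a single bond, and C3-O8 drops to a single bond. The product `COC(=O)C[C@H:3]1[O:8][C@H:9](C)[CH:1]=[CH:5][C@@H:6]1C` has a ring of six atoms, with O8 in it and methyl groups on C6 and C9.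

The step drawn here, read from left to right, is a hetero-Diels-Alder reaction of a diene with a heterodienophile.

The transition state here is the exo one. What do I write down as its barrier? How far apart do the kinds of energy stand for this one saddle point? What do other levels give on the same geometries, and what does a continuum solvent do? Where does the step end?

Convention for these notes: the level is ωB97M-V/def2-TZVP//B3LYP-D3(BJ)/def2-SVP in the gas phase, the energies are given in electronic energy and a barrier is counted from the separated molecules, unless something else is named. For this saddle point the calculation gives a barrier of 24.5 kcal/mol above the separated molecules, in electronic energy at ωB97M-V/def2-TZVP//B3LYP-D3(BJ)/def2-SVP in the gas phase.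

Now the kinds of energy, one at a time. Zero-point energy comes first: the step shows a barrier of 26.7 kcal/mol above the separated molecules, in electronic energy with zero-point energy at ωB97M-V/def2-TZVP//B3LYP-D3(BJ)/def2-SVP in the gas phase. The enthalpy of activation is the enthalpy of the saddle point minus the enthalpy of the separated molecules. For this step that quantity comes out as a barrier of 25.8 kcal/mol above the separated molecules, in enthalpy at ωB97M-V/def2-TZVP//B3LYP-D3(BJ)/def2-SVP in the gas phase. Free energy opens with a barrier of 39.5 kcal/mol above the separated molecules, in free energy (harmonic, 1 atm) at ωB97M-V/def2-TZVP//B3LYP-D3(BJ)/def2-SVP in the gas phase. Swapping the standard state gives a barrier of 37.6 kcal/mol above the separated molecules, in free energy (harmonic, 1 M) at ωB97M-V/def2-TZVP//B3LYP-D3(BJ)/def2-SVP in the gas phase. Swapping the treatment of the low modes gives a barrier of 40.4 kcal/mol above the separated molecules, in free energy (low modes after Grimme, 1 atm) at ωB97M-V/def2-TZVP//B3LYP-D3(BJ)/def2-SVP in the gas phase. Both swaps at once give a barrier of 38.5 kcal/mol above the separated molecules, in free energy (low modes after Grimme, 1 M) at ωB97M-V/def2-TZVP//B3LYP-D3(BJ)/def2-SVP in the gas phase.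

Next, the levels, with the structures kept as they are. One set of structures, the saddle point and the minima on both sides as optimised at B3LYP-D3(BJ)/def2-SVP, gives a barrier in electronic energy above the separated molecules in the gas phase of 19.5 kcal/mol at B3LYP-D3(BJ)/def2-SVP, 28.1 kcal/mol at B3LYP/6-31G(d), 19.0 kcal/mol at B3LYP-D3(BJ)/6-31G(d), 22.8 kcal/mol at B3LYP-D3(BJ)/def2-TZVP and 24.5 kcal/mol at ωB97M-V/def2-TZVP. Each of the others can also be read against the level of the geometry. First, in electronic energy in the gas phase, the change from B3LYP-D3(BJ)/def2-SVP to B3LYP/6-31G(d)//B3LYP-D3(BJ)/def2-SVP raises the barrier, counted from the separated molecules, by 8.6 kcal/mol. Then, in electronic energy in the gas phase, the change from B3LYP-D3(BJ)/def2-SVP to B3LYP-D3(BJ)/6-31G(d)//B3LYP-D3(BJ)/def2-SVP moves the barrier, counted from the separated molecules, by 0.5 kcal/mol: the two values count as about the same. And in electronic energy in the gas phase, the change from B3LYP-D3(BJ)/def2-SVP to B3LYP-D3(BJ)/def2-TZVP//B3LYP-D3(BJ)/def2-SVP raises the barrier, counted from the separated molecules, by 3.3 kcal/mol.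

The continuum models come last, two for each solvent. For the polar pair, going from the gas phase to a conductor-like polarizable continuum model of acetonitrile at B3LYP-D3(BJ)/def2-SVP, in electronic energy, moves the barrier, counted from the separated molecules, by 0.4 kcal/mol: the two values count as about the same. Its partner reads differently: going from the gas phase to the SMD (solvation model based on density) continuum model of acetonitrile at B3LYP-D3(BJ)/def2-SVP, in electronic energy, raises the barrier, counted from the separated molecules, by 1.1 kcal/mol. For the other solvent, going from the gas phase to a conductor-like polarizable continuum model of toluene at B3LYP-D3(BJ)/def2-SVP, in electronic energy, moves the barrier, counted from the separated molecules, by 0.3 kcal/mol: the two values count as about the same. Its partner: going from the gas phase to the SMD (solvation model based on density) continuum model of toluene at B3LYP-D3(BJ)/def2-SVP, in electronic energy, raises the barrier, counted from the separated molecules, by 1.3 kcal/mol.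

Where does the step lead? The step has a reaction energy of -21.2 kcal/mol between the minima at the two ends of the path, in electronic energy at B3LYP-D3(BJ)/def2-SVP in the gas phase. The path shows a reaction energy of -24.3 kcal/mol between the minima at the two ends of the path, in electronic energy at ωB97M-V/def2-TZVP//B3LYP-D3(BJ)/def2-SVP in the gas phase.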